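Question: the ether `C[C:9](=[CH2:8])[O:2][CH2:7]/[CH:6]=[CH:5]/C(F)(F)F` can rearrange to `C[C:9]([CH2:8][C@@H:5](C(F)(F)F)[CH:6]=[CH2:7])=[O:2]` through a boat or through a chair transition state; which of the two shapes has which barrier, and what goes with the gap?

Start with the drawn structures. C9 carries a methyl group, is doubly bonded to the methylene end C8 and is singly bonded to O2. O2 is joined to the methylene carbon C7. C7 is joined to C6, which is doubly bonded to C5, and C5 bears the trifluoromethyl group. The whole change is `C[C:9](=[CH2:8])[O:2][CH2:7]/[CH:6]=[CH:5]/C(F)(F)F>>C[C:9]([CH2:8][C@@H:5](C(F)(F)F)[CH:6]=[CH2:7])=[O:2]`. C8-C5 forms and O2-C7 breaks. In the drawing C9-O2 rises to a double bond and C7-C6 rises to a double bond, while C8-C9 drops to a single bond and C6-C5 drops to a single bond. The reacting atoms C8, C9, O2, C7, C6 and C5 form a ring of six atoms at the transition state. Both paths change the same bonds and reach the same product, so they are told apart only by the names boat and chair.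

What would one expect from the structures alone? The forecaster reasoned that the partial bonds of a chair should be staggered and that a boat should bring parts of the ring into an eclipsed relationship. The forecaster thought that the trifluoromethyl group would be pushed toward the oxygen or the methyl-bearing carbon in the boat. The forecaster assumed that the pull of the trifluoromethyl group on electrons would touch both paths alike. It reasoned that nothing in this open-chain ether could help a boat. The forecaster expected that the chair path would have the lower barrier, with a gap of the size expected for such open-chain ethers.

Before any energy, the convention: what follows is electronic energy at ωB97M-V/def2-TZVP on geometries from B3LYP-D3(BJ)/def2-SVP in the gas phase wherever nothing else is named, with each barrier counted from the reactant at its lowest located minimum. On the ordering, the blind forecast that the chair path would have the lower barrier holds: the barrier in electronic energy above the reactant at its lowest located minimum at ωB97M-V/def2-TZVP//B3LYP-D3(BJ)/def2-SVP in the gas phase on the boat path, 36.0 kcal/mol, is higher than that on the chair path, 32.5 kcal/mol. As for its size, the blind forecast of 5.0 kcal/mol for the gap by which the chair path would lie below the other, both barriers taken in electronic energy above the reactant at its lowest located minimum at ωB97M-V/def2-TZVP//B3LYP-D3(BJ)/def2-SVP in the gas phase, came out 1.5 kcal/mol too large, which counts as a hit.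

Now each path to its saddle point. The optimised boat structure shows lengths of 2.38 Å for C8-C5 and 1.90 Å for O2-C7 at the boat transition state. The chair structure shows lengths of 2.31 Å for C8-C5 and 1.87 Å for O2-C7 at the chair transition state. For what concerns the progress of bonds, charges are IAO charges and bond orders are Wiberg bond orders in the IAO basis, at B3LYP-D3(BJ)/def2-SVP. In both shapes the position along the path is the same: the transition state is central in both paths. Within the boat, at the boat transition state, C8-C5 is less advanced than O2-C7.

From the common zero, the barrier in electronic energy above the reactant at its lowest located minimum at ωB97M-V/def2-TZVP//B3LYP-D3(BJ)/def2-SVP in the gas phase of the chair path lies 3.5 kcal/mol below that of the boat path. The computed verdict is that the chair path is favoured over the boat path, of the paths computed. The two ends of the reaction are shared, and the reaction energy in electronic energy between the separate, relaxed molecules of the two sides at ωB97M-V/def2-TZVP//B3LYP-D3(BJ)/def2-SVP in the gas phase on the boat path, -21.9 kcal/mol, and that on the chair path, -21.9 kcal/mol, are about the same.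

What sets the two saddle points apart? A good part of them coincides: the two paths are about the same in the O2-C7 distance, the charge on C8, the charge on O2, the charge on C7 and the charge on C5, all at the transition state. The forming bond is the place to look, and C8-C5 at the boat transition state, 2.38 Å, is longer than that bond at the chair transition state, 2.31 Å. Does the C8-C5 distance at the transition state go along with the barrier?

In this pair the lower barrier in electronic energy above the reactant at its lowest located minimum at ωB97M-V/def2-TZVP//B3LYP-D3(BJ)/def2-SVP in the gas phase goes with the shorter C8-C5 distance at the transition state.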